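Start with the bonds that have to be made and broken in `c1ccc([C:5]2=[CH:10][CH:9]=[CH:6][CH2:7][CH2:8]2)nc1.Cl[C:3]#[CH:12]>>c1ccc(-[c:5]2[cH:8][cH:7][cH:6][cH:9][cH:10]2)nc1.Cl[CH:3]=[CH2:12]`: H7-C12 and H8-C3 form, H7-C7 and C8-H8 break. Now look at where those atoms sit. C7 and C8 are neighbours in the six-membered carbon ring, and that ring carries the pyridine ring on C5. C12 and C3 are the two carbons of the alkyne, with chlorine on C3. Where does each hydrogen go? H7 moves from C7 to C12, and H8 moves from C8 to C3. And what is left on the right-hand side? The six-membered ring is drawn as a benzene ring, still bearing the pyridine ring, and C12-C3 is a double bond, with chlorine still on C3.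

As drawn, from left to right, this step is a transfer of two hydrogens from a cyclohexadiene to an alkyne, drawn as one step.

The saddle point of this step and the minima on both sides were optimised at B3LYP-D3(BJ)/def2-SVP, and each other level you meet here is a single point on those geometries. So you have two questions. How high is the barrier at the geometry's own level? And what do the other levels give for this same saddle point?

Unless something else is named, barriers are counted from the separated molecules and given in electronic energy, in the gas phase, at B3LYP-D3(BJ)/def2-SVP. The calculation places the saddle point at a barrier of 20.8 kcal/mol at B3LYP-D3(BJ)/def2-SVP in the gas phase, in electronic energy, above the separated molecules. Take M06-2X/6-311+G(d,p) next, which gives a barrier of 30.6 kcal/mol at M06-2X/6-311+G(d,p)//B3LYP-D3(BJ)/def2-SVP in the gas phase, in electronic energy, above the separated molecules. Then comes ωB97M-V/def2-TZVP, with a barrier of 31.9 kcal/mol at ωB97M-V/def2-TZVP//B3LYP-D3(BJ)/def2-SVP in the gas phase, in electronic energy, above the separated molecules.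

What about the two ends of the step? Between the reactants and the products, the geometry's own level gives a reaction energy of -59.4 kcal/mol at B3LYP-D3(BJ)/def2-SVP in the gas phase, in electronic energy, between the separate, relaxed molecules of the two sides. The single points at M06-2X/6-311+G(d,p) yield a reaction energy of -56.0 kcal/mol at M06-2X/6-311+G(d,p)//B3LYP-D3(BJ)/def2-SVP in the gas phase, in electronic energy, between the separate, relaxed molecules of the two sides. Those at ωB97M-V/def2-TZVP yield a reaction energy of -55.9 kcal/mol at ωB97M-V/def2-TZVP//B3LYP-D3(BJ)/def2-SVP in the gas phase, in electronic energy, between the separate, relaxed molecules of the two sides.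

Now set each barrier against the geometry's own level, keeping the same order of levels. From B3LYP-D3(BJ)/def2-SVP to M06-2X/6-311+G(d,p)//B3LYP-D3(BJ)/def2-SVP the barrier, counted from the separated molecules, rises by 9.8 kcal/mol; both barriers are in electronic energy in the gas phase. From B3LYP-D3(BJ)/def2-SVP to ωB97M-V/def2-TZVP//B3LYP-D3(BJ)/def2-SVP the barrier, counted from the separated molecules, rises by 11.1 kcal/mol; both barriers are in electronic energy in the gas phase.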